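`C/[N+:2]([CH2-:7])=[CH:4]/[C:9](C)=[O:5].CCOC[C:3]#[CH:1]`

Start with what sits on the reacting atoms as drawn. C4 carries an acetyl group and one hydrogen and is double-bonded to N2, which bears the formal plus charge, a methyl group and the methylene end C7, drawn with the formal minus charge. On the other partner, C1 is a bare alkyne end with its hydrogen, and C3 carries the ethoxymethyl group. The step as drawn is `C/[N+:2]([CH2-:7])=[CH:4]/[C:9](C)=[O:5].CCOC[C:3]#[CH:1]>>CCOC[C:3]1=[CH:1][CH2:7][N:2](C)[C@H:4]1[C:9](C)=[O:5]`. As drawn, from left to right, this step is a 1,3-dipolar cycloaddition of an azomethine ylide to an alkyne. Two bonds form, C4-C3 and C7-C1. The product is a five-membered ring that holds the nitrogen, with a carbon-carbon double bond left from the alkyne and the N2-C4 double bond now a single bond.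

What barrier should a chemist look for from these structures? The forecaster reasoned that the acetyl group would stabilise the ylide and so raise the barrier somewhat against a bare ylide. It reasoned that the alkyne would be essentially unactivated and that the ethoxymethyl group would polarize it only weakly. The gap between the frontier orbitals should then be moderate. For the reaction energy the forecaster expected a step that runs downhill. It reasoned that two pi bonds would be traded for two new carbon-carbon single bonds. It reasoned that the charge separation of the dipole would be quenched. An alkyne should give up more energy than an alkene here, since its triple bond would end as a double bond.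

Now for numbers: unless something else is named, an energy here is an electronic energy at ωB97M-V/def2-TZVP on geometries from B3LYP-D3(BJ)/def2-SVP in the gas phase and a barrier is counted from the separated molecules. On that count the step has a barrier of 3.4 kcal/mol at ωB97M-V/def2-TZVP//B3LYP-D3(BJ)/def2-SVP in the gas phase, in electronic energy, above the separated molecules. The blind forecast of 13.0 kcal/mol for the barrier in electronic energy above the separated molecules at ωB97M-V/def2-TZVP//B3LYP-D3(BJ)/def2-SVP in the gas phase came out 9.6 kcal/mol too high.

The same saddle point can be quoted in other kinds of energy, starting from that bare electronic figure. Next on the ladder comes a barrier of 4.5 kcal/mol at ωB97M-V/def2-TZVP//B3LYP-D3(BJ)/def2-SVP in the gas phase, in electronic energy with zero-point energy, above the separated molecules. After that stands a barrier of 4.1 kcal/mol at ωB97M-V/def2-TZVP//B3LYP-D3(BJ)/def2-SVP in the gas phase, in enthalpy, above the separated molecules. The step to free energy brings a barrier of 17.9 kcal/mol at ωB97M-V/def2-TZVP//B3LYP-D3(BJ)/def2-SVP in the gas phase, in free energy (harmonic, 1 atm), above the separated molecules. A separate treatment of the low modes yields a barrier of 18.4 kcal/mol at ωB97M-V/def2-TZVP//B3LYP-D3(BJ)/def2-SVP in the gas phase, in free energy (low modes after Grimme, 1 atm), above the separated molecules. A free energy for dissolved species takes as its standard state a reference concentration, the molar one, in place of a reference pressure of gas. On that molar footing the calculation has a barrier of 16.0 kcal/mol at ωB97M-V/def2-TZVP//B3LYP-D3(BJ)/def2-SVP in the gas phase, in free energy (harmonic, 1 M), above the separated molecules. With the low modes treated separately again, the figure is a barrier of 16.5 kcal/mol at ωB97M-V/def2-TZVP//B3LYP-D3(BJ)/def2-SVP in the gas phase, in free energy (low modes after Grimme, 1 M), above the separated molecules.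

Where does the count start? So far it has started from the separated molecules. The two partners can also sit together as a complex at the reactant end of the path, and that minimum is a zero of its own. From there the climb comes to a barrier of 10.7 kcal/mol at ωB97M-V/def2-TZVP//B3LYP-D3(BJ)/def2-SVP in the gas phase, in electronic energy, above the complex of the two partners. With free energy on the molar footing, that same start carries a barrier of 12.7 kcal/mol at ωB97M-V/def2-TZVP//B3LYP-D3(BJ)/def2-SVP in the gas phase, in free energy (harmonic, 1 M), above the complex of the two partners. Counted from the complex of the two partners the barrier in electronic energy at B3LYP-D3(BJ)/def2-SVP in the gas phase is 10.4 kcal/mol higher than counted from the separated molecules. One caution: in a basis of this size each partner borrows the other's basis functions once the two are close, which lowers the complex and the transition state by a few kcal/mol against the separated molecules (basis-set superposition).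

Now to where the step leads. The path shows a -63.1 kcal/mol reaction energy at ωB97M-V/def2-TZVP//B3LYP-D3(BJ)/def2-SVP in the gas phase, in electronic energy, between the minima at the two ends of the path. The other count gives a -73.9 kcal/mol reaction energy at ωB97M-V/def2-TZVP//B3LYP-D3(BJ)/def2-SVP in the gas phase, in electronic energy, between the separate, relaxed molecules of the two sides. The blind forecast of -58.0 kcal/mol for the reaction energy in electronic energy between the separate, relaxed molecules of the two sides at ωB97M-V/def2-TZVP//B3LYP-D3(BJ)/def2-SVP in the gas phase came out 15.9 kcal/mol too high.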